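Question: how does the group at the end of the alkyne's chain change the barrier when the nitrone `C=[N+]([O-])CC` adds to four terminal alkynes, and what else changes from member to member?

The answer starts at the reacting atoms. The reaction of the propyl member is drawn as `CC[N+:7](=[CH2:6])[O-:3].CCCC[C:8]#[CH:1]>>CCCC[C:8]1=[CH:1][CH2:6][N:7](CC)[O:3]1`. On the nitrone, C6 is a methylene end joined to N7, and N7 also carries O3 and an ethyl group. On the alkyne, C1 bears a hydrogen and C8 bears the chain. Two bonds form, C6-C1 and O3-C8, and the reacting atoms form a ring of five atoms at the transition state. C6-N7 drops to a single bond, and C1-C8 drops to a double bond. The product of the propyl member is `CCCCC1=CCN(CC)O1`.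

The nitrone stays the same throughout, and so does the end of the triple bond that carries C1. The alkynes are `[CH:1]#[C:8]CCCC` in the propyl member, `[CH:1]#[C:8]CCC(=O)OC` in the (methoxycarbonyl)methyl member, `[CH:1]#[C:8]CCOC(C)=O` in the acetoxymethyl member and `[CH:1]#[C:8]COC(C)C` in the isopropoxy member. In all four, the chain begins at C8 with a methylene carbon, and the varied group stands on that carbon. Drawn this way, the members fall into two groups. The propyl member has a chain of carbon and hydrogen alone, while the other three carry oxygen. In the isopropoxy member an ether oxygen stands one methylene carbon away from C8. In the acetoxymethyl member the oxygen of the ester stands two methylene carbons away from C8. In the (methoxycarbonyl)methyl member the carbonyl carbon of the ester stands two methylene carbons away from C8.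

From these structures alone, a forecaster reasoned as follows. The forecaster expected that the differences in barrier would be small and would come mainly from the inductive pull of each chain. The forecaster reasoned that an alkyne with a stronger pull would accept the nitrone more readily. A plain propyl chain should exert no such pull, and the propyl member was expected to have the highest barrier. The forecaster argued that the ether oxygen of the isopropoxy member would pull hardest from its short distance to C8, and it expected that member to have the lowest barrier. The pull of the two remaining chains should be weaker at their greater distance. The forecaster judged that a group attached through oxygen would withdraw more strongly than one attached through its carbonyl carbon. The acetoxymethyl member should therefore lie slightly below the (methoxycarbonyl)methyl member, with both between the other two.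

For the numbers, the level is ωB97M-V/def2-TZVP//B3LYP-D3(BJ)/def2-SVP in the gas phase, the energies are given in electronic energy and a barrier is counted from the separated molecules, unless something else is named. The blind forecast that the barriers would rise in the order the isopropoxy member, the acetoxymethyl member, the (methoxycarbonyl)methyl member and the propyl member does not hold: in rising order of the barrier in electronic energy above the separated molecules at ωB97M-V/def2-TZVP//B3LYP-D3(BJ)/def2-SVP in the gas phase: the (methoxycarbonyl)methyl member, 10.0 kcal/mol; the isopropoxy member, 11.2 kcal/mol, and the acetoxymethyl member, 11.5 kcal/mol, about the same; the propyl member, 13.2 kcal/mol. The four barriers span a range of 3.2 kcal/mol between the lowest and the highest value of the barrier in electronic energy above the separated molecules at ωB97M-V/def2-TZVP//B3LYP-D3(BJ)/def2-SVP in the gas phase in the series.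

Which other quantity changes from member to member? The reaction energy is the first to ask about. In rising order of the reaction energy in electronic energy between the separate, relaxed molecules of the two sides at ωB97M-V/def2-TZVP//B3LYP-D3(BJ)/def2-SVP in the gas phase: the (methoxycarbonyl)methyl member, -52.7 kcal/mol, and the acetoxymethyl member, -52.6 kcal/mol, and the isopropoxy member, -52.1 kcal/mol, and the propyl member, -51.9 kcal/mol, about the same.

Now the transition states. Bond orders are Wiberg bond orders in the IAO basis and charges are IAO charges, at B3LYP-D3(BJ)/def2-SVP. The transition state is early in all four members. The optimised structures have lengths of 2.14 Å for C6-C1 and 2.20 Å for O3-C8 at the transition state of the propyl member, and beside them stand lengths of 2.13 Å for C6-C1 and 2.23 Å for O3-C8 at the transition state of the (methoxycarbonyl)methyl member. The two members with an oxygen in the chain's linkage have lengths of 2.15 Å for C6-C1 and 2.19 Å for O3-C8 at the transition state of the acetoxymethyl member and lengths of 2.13 Å for C6-C1 and 2.17 Å for O3-C8 at the transition state of the isopropoxy member.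

The charges on the two atoms of the new carbon-oxygen bond close the comparison. The calculation places 0.03 e on C8 at the transition state of the propyl member and -0.46 e on O3. Next come 0.02 e on C8 at the transition state of the (methoxycarbonyl)methyl member and -0.47 e on O3. The third pair is 0.03 e on C8 at the transition state of the acetoxymethyl member and -0.46 e on O3. The remaining pair is 0.01 e on C8 at the transition state of the isopropoxy member and -0.45 e on O3.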